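I begin with the drawn step: `C(C)N1CCC[C@H](C1)n1c2ncccc2c(S(=O)(c2n3c(n[c:6]2[Cl:7])scc3)=O)c1.[NH2:8]CCC>>O=S(c1c2c(n([C@H]3CN(CC)CCC3)c1)nccc2)(=O)c1[c:6](nc2n1ccs2)[NH2+:8]CCC.[Cl-:7]`. The forecaster reasoned that the sulfonyl group and the neighbouring ring nitrogen should make C6 electrophilic. It reasoned that these two groups could carry the negative charge in the ring, but it was mistaken about the nitrogen: attack at C6 puts that charge on the sulfonyl-bearing carbon, and resonance does not pass it to the nitrogen. The drawing shows an attack by a neutral amine at a heteroaryl carbon that bears chlorine. C6 carries Cl7, and N8 is the nitrogen of the propylamine. As drawn, C6-N8 forms and C6-Cl7 breaks. That much I can read off the page.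

What would the structures alone say about the cost? The forecaster judged the activation of C6 to be moderate, since the bridgehead nitrogen would donate into the five-membered ring. It argued that the main cost would lie in the charge. Two neutral partners would have to develop separated charge with nothing around to stabilise it. The forecaster concluded that this cost should weigh heavily on the barrier.

What would the saddle point look like? The forecaster pictured a single concerted event. It expected the carbon-nitrogen bond to be largely made. It expected the carbon-chlorine bond to be clearly stretched, since chloride would have to begin to depart and take up the charge.

I now hold three guesses to check: the barrier and the two lengths at the transition state. I take them one at a time, and I begin with the energy.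

Values are gas-phase electronic energy, measured from the two partners' complex, if nothing else is said. OrbMol v2 (a neural network potential) supplied both geometries and energies.

How high is it? This step has a barrier that comes to 27.7 kcal/mol. The blind forecast of 33.0 kcal/mol for the barrier was 5.3 kcal/mol too high. A single starting conformer lies behind the barrier.

I note the energy balance and move on. This step has a reaction energy that comes to -15.3 kcal/mol between the minima at either end, the products staying together as an ion pair.

Now the bonds. GFN2-xTB gave both the charges and the Wiberg bond orders. For the bond being made I find a bond order of 0.46 for C6-N8 at the saddle, beside a bond order of 0.87 for C6-Cl7. The N-H bond on the amine shows a bond order of 0.93 for N8-H8.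

Next come the lengths, one bond at a time. I take the chlorine side here. It has C6-Cl7 of length 1.71 Å at the reactant end of the path, beside C6-Cl7 at 1.82 Å at the transition state. The guess of 2.20 Å for C6-Cl7 turned out 0.38 Å too long.

One bond remains, the one to nitrogen. This side has C6-N8 of length 1.43 Å at the path's end, beside C6-N8 at 1.83 Å at the transition state. The forecast of 1.75 Å for C6-N8 was 0.08 Å too short. The potential stands in for ωB97M-V in def2-TZVPD. The energy of the saddle point was lowered by three tenths of a kcal/mol, to agree with DFT on similar steps.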